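`CC(=O)N[c:3]1o[cH:2][cH:6][cH:4]1.c1cc(C[CH:9]=[O:5])co1`

Note to self, same in both reactions: the furan `CC(=O)N[c:3]1o[cH:2][cH:6][cH:4]1`, with its acetamido group on C3, and an aldehyde whose carbon C9 carries a methylene. The full drawn reaction for the 3-furyl member is `CC(=O)N[c:3]1o[cH:2][cH:6][cH:4]1.c1cc(C[CH:9]=[O:5])co1>>CC(=O)N[C@@:3]12O[C@@H:2]([CH:6]=[CH:4]1)[O:5][C@@H:9]2Cc1ccoc1`. The aldehyde of the 2-furyl member is `c1coc(C[CH:9]=[O:5])c1`, and it meets the same furan at the same atoms.

Reading the drawing: C3 and C2 are the two carbons bonded to the oxygen of the acetamido furan. Two bonds form, C3-C9 and C2-O5, and the product gains a six-membered ring of C3, C4, C6, C2, O5 and C9. In that ring C4-C6 rises to a double bond, while C3-C4, C6-C2 and C9-O5 each drop to a single bond.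

Now the one change. In the 2-furyl member the methylene is bonded to the ring carbon beside the oxygen of the side-chain furan; in the 3-furyl member it is bonded to the ring carbon one atom along. Counting bonds, that oxygen stands two bonds from the methylene carbon in the 2-furyl member and three bonds from it in the 3-furyl member. The change stands off the reacting atoms: the side-chain ring starts two bonds from C9, an atom that gains a bond, and no atom of that ring gains or loses one.

Does that shift reach the barrier? If it does, where does it show at the transition state: in C3-C9, or in C2-O5? And does it reach the end of the step?

The setting, unless another is named: electronic energy, ωB97M-V/def2-TZVP//B3LYP-D3(BJ)/def2-SVP, the gas phase, with a barrier measured from the separated molecules. The members are compared by their exo transition states, and the endo ones are left out. From the 2-furyl member to the 3-furyl member the barrier in electronic energy above the separated molecules at ωB97M-V/def2-TZVP//B3LYP-D3(BJ)/def2-SVP in the gas phase goes up by 2.2 kcal/mol, from 21.8 kcal/mol to 24.0 kcal/mol.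

On to the two transition states. Bond orders are Wiberg bond orders in the IAO basis, at B3LYP-D3(BJ)/def2-SVP. The side chain stands on C9. The bond to ask about next is C3-C9. The 3-furyl member shows C3-C9 at 1.90 Å and C2-O5 at 1.97 Å at the transition state of the 3-furyl member, and the 2-furyl member shows C3-C9 at 1.91 Å and C2-O5 at 2.01 Å at the transition state of the 2-furyl member. The two members are about the same in the C3-C9 distance, the share of its change in bond order that C3-C9 has made and the share of its change in bond order that C2-O5 has made, all at the transition state.

At the other end of the forming ring, C2-O5 at the transition state of the 3-furyl member, 1.97 Å, is shorter than that bond at the transition state of the 2-furyl member, 2.01 Å.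

Inside the 2-furyl member, which new bond has come further? At the transition state of the 2-furyl member, C2-O5 is less advanced than C3-C9. Along the path, the transition state is central in both members.

Where does each reaction end up? The reaction energy in electronic energy between the separate, relaxed molecules of the two sides at ωB97M-V/def2-TZVP//B3LYP-D3(BJ)/def2-SVP in the gas phase for the 2-furyl member, -2.3 kcal/mol, and that for the 3-furyl member, -2.2 kcal/mol, are about the same.

A second look at the two barriers: the barrier in electronic energy above the separated molecules at B3LYP-D3(BJ)/def2-SVP in the gas phase for the 3-furyl member, 22.0 kcal/mol, is higher than that for the 2-furyl member, 19.8 kcal/mol.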